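In `C[C:4]#[N+:6][S-:2].C[C:7](C)=[CH:9]C=O>>C[C:4]1=[N:6][S:2][C:7](C)(C)[C@H:9]1C=O` two bonds have to be made, C4-C9 and S2-C7, and no bond has to be broken outright. The remaining changes are changes of bond order: C4-N6 drops from a triple to a double bond, and C9-C7 drops to a single bond.

One partner, `C[C:4]#[N+:6][S-:2]`, is a chain of three atoms, C4, N6 and S2, with a methyl group on C4, a formal positive charge on N6 and a formal negative charge on S2. The other, `C[C:7](C)=[CH:9]C=O`, is an unsaturated aldehyde: its carbon-carbon double bond is C9-C7, C7 carries two methyl groups, and C9 carries one hydrogen and the aldehyde group. Both ends of the chain find a partner at the two ends of that double bond, so a ring closes. The pairing as drawn is specific: sulfur goes to the carbon with the two methyl groups, and C4 goes to the carbon with the aldehyde group, not the other way round.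

Atom by atom, C4 starts with a methyl group and a triple bond to N6, and ends with a methyl group, a double bond to N6 and a new bond to C9. C7 starts with two methyl groups and a double bond to C9, and ends with the same two methyl groups, a single bond to C9 and a new bond to S2, so it carries no hydrogen.

The product `C[C:4]1=[N:6][S:2][C:7](C)(C)[C@H:9]1C=O` is a five-membered ring with sulfur and nitrogen side by side. Read round from C4, the ring runs through N6, S2, C7 and C9 and back to C4. The nitrogen-sulfur link is single on both sides as drawn, and the formal charges on N6 and S2 are absent from the product. The aldehyde group stays on C9, which is now a stereocentre, drawn in one configuration. In the transition state of this step the aldehyde's carbonyl group is s-trans to the reacting double bond, C9-C7. How high does that saddle point stand?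

No structure was relaxed in a solvent: each number there rests on single points at the gas-phase geometries and is set against the gas phase; energies are electronic, at B3LYP-D3(BJ)/def2-SVP, the barrier counted from the complex of the two partners; 0.5 kcal/mol or less counts as about the same.

The calculation gives this step a barrier of 14.1 kcal/mol in the gas phase.

In the conductor-like model acetonitrile raises the barrier by 1.2 kcal/mol and toluene raises it by 0.7 kcal/mol.

In SMD acetonitrile raises the barrier by 1.4 kcal/mol and toluene raises it by 1.0 kcal/mol.

Which of the two continuum models is used, the conductor-like one or SMD, moves the barrier by no more than 0.5 kcal/mol for either solvent.

Charges are IAO charges.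

The labelled atoms are, as drawn, C4, N6 and S2 of the chain and C7 and C9 of the aldehyde; at them C4-C9 and S2-C7 form, C4-N6 drops from a triple to a double bond, and C9-C7 drops to a single bond.

The labelled atoms bear about as much charge, whatever its sign, at the transition state as at the reactant end of the path.

In every 100 steps computed alike whose labelled atoms bear about as much charge, signs aside, at the transition state, acetonitrile in the conductor-like model lowers the barrier in 54, raises it in 13 and leaves it about the same in 33: this step belongs to the 13 with the higher barrier; in SMD acetonitrile raises this step's barrier.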